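A: What happens when this alcohol meets this partner, and which bonds change on the way?

B: Let us take it slowly and begin with what the drawing tells us. Here is the step: `ClC[C:1](CCl)=[O+:7][O-:8].Clc1ccccc1C[OH:5]>>ClC[C:1](CCl)([O:7][OH:8])[O:5]Cc1ccccc1Cl`. In the left-hand partner, C1 bears two chloromethyl groups and a double bond to O7. O7 carries a positive formal charge and is joined to O8, which carries a negative formal charge. In the alcohol, O5 bears H5 and a methylene group, and that methylene group stands on a six-membered benzene ring with a chlorine atom on the neighbouring ring carbon.

As drawn, from left to right, this step is an addition of the O-H bond of a single water or alcohol molecule across a carbonyl oxide, computed in the gas phase.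

Now compare the two sides of the arrow. C1 and O5 are apart on the left and joined on the right, so C1-O5 forms. H5 sits on O5 on the left and on O8 on the right, so O5-H5 breaks and O8-H5 forms. C1-O7 drops to a single bond. On the right, C1 bears both chloromethyl groups, O5 and O7, and H5 stands at the end of the chain, on O8.

That much the drawing gives us. For the rest we turn to the calculation, and we follow the path from the reactant end to the product end. What follows is electronic energy at B3LYP-D3(BJ)/def2-SVP in the gas phase, with each barrier counted from the complex of the two partners, wherever nothing else is named. Bond orders are Wiberg bond orders in the IAO basis and charges are IAO charges.

Keep your eye on C1-O5, O8-H5 and O5-H5: once 1% of the stretch of the path in which the bonds change lies behind, the electronic energy at B3LYP-D3(BJ)/def2-SVP in the gas phase has come to 3.6 kcal/mol above the complex of the two partners; C1-O5 measures 2.38 Å (bond order 0.10), O8-H5 measures 1.71 Å (0.14), O5-H5 measures 1.00 Å (0.73).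

Where does the transition state lie? The transition state is reached at 32% of the stretch of the path in which the bonds change.

How high does the path climb there? The calculation finds a barrier that comes to 6.1 kcal/mol in electronic energy above the complex of the two partners at B3LYP-D3(BJ)/def2-SVP in the gas phase. Beside it stands a barrier that comes to 5.8 kcal/mol in electronic energy above the complex of the two partners at ωB97M-V/def2-TZVP//B3LYP-D3(BJ)/def2-SVP in the gas phase.

How far have the three forming and breaking bonds come at that point? At the transition state the three forming and breaking bonds stand, on average, at 26% of their change in bond order; under 40% counts as early and over 60% as late, so it is early; the per cent of the stretch measures something else, the place on the way. The path has a single stage.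

And H5, passing from O5 to O8: do O8-H5 and O5-H5 change together or one after the other? Along the path O8-H5 and O5-H5 change together. O8-H5 has made half of its change by 40% of the stretch of the path in which the bonds change, and O5-H5 has made half of its change by 41% of that stretch.

Back to C1-O5, O8-H5 and O5-H5: once 75% of the stretch of the path in which the bonds change lies behind, the electronic energy at B3LYP-D3(BJ)/def2-SVP in the gas phase has come to 17.7 kcal/mol below the complex of the two partners; C1-O5 measures 1.64 Å (bond order 0.79), O8-H5 measures 0.99 Å (0.75), O5-H5 measures 1.65 Å (0.12).

At 75% of that stretch the path is not yet at its end: the energy there lies 14.0 kcal/mol above the minimum at the product end of the path. The step comes with a reaction energy of -31.7 kcal/mol in electronic energy between the minima at the two ends of the path at B3LYP-D3(BJ)/def2-SVP in the gas phase.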